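`C[C:8](=N)[CH3:5]` and `C[C-:2]=[N+:14]=[N:9]N` go in and `[H]/N=[C:8](\C)[N:9](N)[N:14]=[C:2](C)[CH3:5]` comes out in the first reaction. `O[C:10]1([OH:4])CC[NH:3]1` and `C[N:11]=[CH2:15]` go in and `C[N:11]([CH3:15])[NH:3]CC[C:10](O)=[O:4]` comes out in the second reaction.

This case is read from those drawings outward, beginning with the first reaction. One of its starting molecules is a small imine. Its central carbon, C8, carries a methyl group, a further methyl group whose carbon is labelled C5, and a doubly bonded nitrogen with one hydrogen on it. The other starting molecule is an open chain of five heavy atoms: a methyl group on C2, then N14, then N9, then a terminal amino nitrogen. C2 is drawn with a formal negative charge and N14 with a formal positive charge, and N14 stands in a double bond to each of its two neighbours, C2 and N9. The chain is neutral overall, and the imine bears no formal charge at all. Neither molecule holds a ring, and neither holds an oxygen atom.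

Two bonds form in this reaction and one breaks. C5-C8 breaks, and the methyl group of C5 leaves the imine carbon. C5-C2 forms, and that methyl group now stands on C2 of the chain. N9-C8 forms, and the two molecules are joined into one. N9-N14 drops to a single bond. N14 stays doubly bonded to C2, and the two formal charges of the chain are gone from the product. At the end C8 carries its remaining methyl group and its imine nitrogen, and N9 is bonded to C8 where C5 was bonded at the start. N9 has three single bonds, to C8, to N14 and to the amino nitrogen. C2 carries two methyl groups and the double bond to N14. Every hydrogen stays on the atom that bore it at the start: the imine has seven bonds to hydrogen, the chain five, and the product the same twelve.

The second reaction begins from a saturated ring of four atoms: N3, C10 and two methylene groups between them. N3 carries one hydrogen. C10 carries two hydroxyl groups, and one of these is labelled, with O4 as its oxygen and H4 as its hydrogen. The partner is again a small imine: N11 carries a methyl group and stands in a double bond to C15, a methylene end. Neither molecule has a formal charge. The ring molecule has seven bonds to hydrogen, the imine five, and the product twelve again.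

Two bonds form here and two break. O4-H4 breaks, and H4 passes to the imine, where C15-H4 forms. The methylene end C15 is now a methyl group. N3-C10 breaks, and the ring opens. N11-N3 forms, and the two molecules are joined into one. C10-O4 rises to a double bond. C15-N11 drops to a single bond. Six named atoms carry all of these changes: H4, O4, C10, N3, N11 and C15. At the end there is an open chain. N11 bears two methyl groups and a single bond to N3. N3 keeps its hydrogen and is linked through the two methylene groups to C10. C10 is now the carbon of a carboxylic acid group, with the double bond to O4 and the unlabelled hydroxyl group. The ring and the imine double bond of the start are absent from the product, and the bond between two nitrogens and the acid group are new.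

Side by side, the two drawings share a plan. Each reaction takes two molecules to one, each starting pair contains an imine, and in each an atom or group crosses from one molecule to the other while a new bond joins them: a methyl group in the first reaction, a hydrogen in the second. The joining bond runs between carbon and nitrogen in the first reaction and between two nitrogens in the second. The imine double bond of the first reaction's central carbon stays in its product, and that of the second reaction is gone from its product. Formal charges appear on the first reaction's chain alone, a ring on the second reaction's starting molecule alone. The first reaction's atoms include four nitrogens and no oxygen, the second's two nitrogens and two oxygens. Each pair of starting molecules holds nine heavy atoms and twelve hydrogen atoms. Four bonds change in the first reaction and six in the second, counting those that change their order alone.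

Read off these two drawings, one or more of the bonds that form or break in the second reaction end at a hydrogen atom, in the first reaction none does; both start from two molecules and end as one; the two are paired because their electronic barriers lie within 5.0 kcal/mol, their heavy atoms within three, they share no molecule and are not of one class.

The level is ωB97M-V/def2-TZVP on geometries from B3LYP-D3(BJ)/def2-SVP in the gas phase throughout; each barrier is counted from the separated molecules. Temperature 298.15 K; zero-point and thermal terms from a frequency calculation at B3LYP-D3(BJ)/def2-SVP.

From electronic energy to free energy, the first reaction's barrier in kcal/mol reads 55.5 (electronic energy), 55.8 (zero-point energy added), 54.7 (enthalpy), 69.4 (free energy, harmonic, 1 atm), 67.8 (free energy, low modes after Grimme, 1 M).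

The second reaction's barrier in kcal/mol: electronic energy 57.2; with zero-point energy 55.9; enthalpy 54.8; free energy (harmonic, 1 atm) 68.4; free energy (low modes after Grimme, 1 M) 66.9.

At 298.15 K a move of the standard state from 1 atm to 1 M takes 1.9 kcal/mol (RT ln 24.46) off both free-energy barriers: two molecules become one saddle point in each reaction. Apart from the standard state, the last step moves the first reaction's barrier by about +0.3 and the second's by about +0.5 kcal/mol: the low modes' treatment after Grimme.

In electronic energy the second reaction's barrier is the higher by 1.7 kcal/mol; in free energy (low modes after Grimme, 1 M) the two lie within 1.0 kcal/mol of each other: the gap has closed to within that mark. Step by step, the first reaction's barrier less the second's changes by +1.6 with zero-point energy, by 0.0 on the way to enthalpy, by +1.1 on the way to free energy and by -0.1 kcal/mol in the last step: together +2.6 kcal/mol, from -1.7 kcal/mol in electronic energy to +0.9 kcal/mol in free energy (low modes after Grimme, 1 M); a plus raises the first reaction's barrier against the second's. No other step moves the gap as far as zero-point energy does; among pairs of this kind (a hydrogen at the changing bonds in one reaction alone; both from two molecules to one) drawn as this one is, computed alike, in which one step leads at all, it is that step in 57 of every 100. With zero-point energy the second reaction's barrier changes by -1.3 and the first reaction's by +0.3 kcal/mol: the lower step, by 1.6 kcal/mol, is the second reaction's.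

The bond O4-H4, which breaks, sits in a hydroxyl group on C10, the ring carbon bonded to N3. The first reaction has twelve modes above 2,500 cm-1 in the two separate molecules and twelve at the saddle point; the second has twelve and eleven; in both the first count equals the number of bonds to hydrogen atoms; O4-H4, the one bond to hydrogen that breaks in the second reaction, stands beside one such mode that is missing at its saddle point; the first reaction has no bond to hydrogen that breaks and keeps every such mode.

Taking the bonds to hydrogen on the two drawings apart from everything else, the first reaction's zero-point step has -0.2 from the modes above 2,500 cm-1 and +0.5 kcal/mol from all other modes together, the second's -5.4 and +4.1 kcal/mol: the part of the modes above 2,500 cm-1 is the lower in the second reaction, by 5.2 kcal/mol.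

The second reaction's drawing has a hydrogen passing from oxygen to carbon, and in this pair, as in 67 of 100 of its kind, the lower zero-point step is that of the reaction with a hydrogen among the atoms whose bonds form or break; here every pair of the kind is counted, whichever step leads, and only the two zero-point steps are compared.

Stretches of bonds to hydrogen make up the modes above 2,500 cm-1; the second reaction's saddle point has one such stretch fewer than the two separate molecules, that of the bond to hydrogen that breaks, and that stretch's zero-point energy comes off the barrier; all other modes together take back 3.6 kcal/mol of the 5.2 kcal/mol that the modes above 2,500 cm-1 put between the two zero-point steps.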